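`CC(=O)[CH:9]=[N+:3]=[N-:1].CCO[C:7]#[CH:2]>>CCO[C:7]1=[CH:2][N:1]=[N:3][C@H:9]1C(C)=O`

`C[CH:9]=[N+:3]=[N-:1].CCO[C:7]#[CH:2]>>CCO[C:7]1=[CH:2][N:1]=[N:3][C@@H:9]1C`

One class holds both reactions shown: taken from left to right as drawn, either one is a 1,3-dipolar cycloaddition of a diazo compound to an alkyne.

The acetyl member and the methyl member share one left-hand partner, the alkyne with an ethoxy group on C7 and a hydrogen on C2, and in each the second partner is a diazo compound whose chain runs C9, N3, N1. On the left-hand side of each reaction stand these two separate molecules; N3 bears a positive formal charge and N1 a negative one. On the right-hand side stands one molecule, a five-membered ring of C9, N3, N1, C2 and C7 with neutral nitrogen atoms. The right-hand side has two bonds that the left-hand side lacks: C9-C7 and N1-C2. No bond breaks as drawn. C9-N3 drops to a single bond, and the triple bond C7-C2 drops to a double bond. The one changed group stands on C9: the acetyl member has an acetyl group there, joined through its carbonyl carbon, and the methyl member has a methyl group. C9 is an atom whose bonds change: the group sits directly on such an atom, on the left-hand side and on the right-hand side alike, where C9 is a ring carbon bearing one hydrogen.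

The four numbers rest on the structures optimised at B3LYP-D3(BJ)/def2-SVP; lower means more negative or less positive, and a lower member is named only where the two differ by more than 1.0 kcal/mol; the four reaction energies are electronic energies, computed for the gas phase; right-hand side less left-hand side, taken between the separate, relaxed molecules of the two sides: that is either member's reaction energy. At B3LYP-D3(BJ)/def2-SVP the reaction energy of the acetyl member is -54.3 kcal/mol and that of the methyl member -65.4 kcal/mol; the methyl member's reaction energy is the lower of the two, by 11.1 kcal/mol. At B3LYP-D3(BJ)/def2-TZVP the acetyl member shows a reaction energy of -48.5 kcal/mol, the methyl member one of -60.8 kcal/mol, so that the methyl member lies 12.3 kcal/mol lower. The difference, the methyl member's reaction energy less the acetyl member's, is what a formal exchange would cost or give: the methyl member's reaction forwards together with the acetyl member's backwards. The shifts from B3LYP-D3(BJ)/def2-SVP to B3LYP-D3(BJ)/def2-TZVP are +5.8 kcal/mol (the acetyl member) and +4.6 kcal/mol (the methyl member); the difference reads -11.1 kcal/mol at B3LYP-D3(BJ)/def2-SVP and -12.3 kcal/mol at B3LYP-D3(BJ)/def2-TZVP and so changes by 1.2 kcal/mol. In this class, where 329 pairs of 315 reactions are counted, this change of level shifts a reaction energy by 5.2 kcal/mol and the difference within a pair by 0.6 kcal/mol, median sizes; in eight pairs out of ten the difference changes by at most 1.2 kcal/mol; a lower member can be named at B3LYP-D3(BJ)/def2-SVP in 261 pairs: at B3LYP-D3(BJ)/def2-TZVP the same member is lower in 228, the other in 3, and the call is too close in 30; this pair is part of that count. On a further pair from this class, estimate the difference at B3LYP-D3(BJ)/def2-TZVP by the one at B3LYP-D3(BJ)/def2-SVP; eight times out of ten the two lie within 1.2 kcal/mol; the ranking is kept in 228 of 261 ranked pairs; for a single reaction energy the median shift is 5.2 kcal/mol, two times the difference's 0.6 kcal/mol or more; the counts compare one setting with the other and give no verdict on either level. This pair's own difference changes by 1.2 kcal/mol between the two settings, within the rule's 1.2 kcal/mol; at B3LYP-D3(BJ)/def2-SVP as at B3LYP-D3(BJ)/def2-TZVP, the lower reaction energy belongs to the methyl member.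

How often such an estimate holds was counted on some computed cases of the class; for further cases it may hold less often.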